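I start at the reactant end of the path. Two partners stand there, and I take them one at a time. The reaction as drawn is `C/[N+:9]([CH2-:5])=[CH:2]/[C:7](C)=O.COC(=O)OC[C:4]#[CH:3]>>COC(=O)OC[C:4]1=[CH:3][C@@H:2]([C:7](C)=O)[N:9](C)[CH2:5]1`. As drawn, from left to right, this step is a 1,3-dipolar cycloaddition of an azomethine ylide to an alkyne.

One partner is `[CH2-:5]/[N+:9](C)=[CH:2]\[C:7](C)=O`. N9 carries a methyl group and a formal positive charge. C5 is a methylene end with a formal negative charge. C2 is doubly bonded to N9 and carries one hydrogen and the acetyl group, whose carbonyl carbon is C7. The other partner is `[CH:3]#[C:4]COC(=O)OC`. C3 is the terminal alkyne carbon and carries a hydrogen. C4 is the inner alkyne carbon and carries the methylene group that links to the methyl carbonate.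

Now I read the drawn product, `COC(=O)OC[C:4]1=[CH:3][C@@H:2]([C:7](C)=O)[N:9](C)[CH2:5]1`. It holds a five-membered ring. I walk around that ring: N9, C2, C3, C4, C5, and back to N9. N9 keeps its methyl group and has lost its formal charge. C5 has lost its charge too. C2 keeps the acetyl group, and C4 keeps the carbonate arm.

I list the bond changes. Two bonds form: C2-C3 and C5-C4. Nothing is drawn as breaking. C3-C4 is a triple bond on the left and a double bond on the right, and C2-N9 goes from a double bond to a single bond. These are the atoms I watch along the path.

I fix my terms. The level is B3LYP-D3(BJ)/def2-SVP in the gas phase, the energies are given in electronic energy and a barrier is counted from the complex of the two partners, unless something else is named. The charges are IAO charges and the bond orders are of Wiberg's kind, in the IAO basis.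

Now I look at the pairs C2 with C3 and C5 with C4 on the climb. Once 25% of the stretch of the path in which the bonds change lies behind, the electronic energy at B3LYP-D3(BJ)/def2-SVP in the gas phase has come to 7.3 kcal/mol above the complex of the two partners; C2-C3 measures 2.47 Å (bond order 0.18), C5-C4 measures 2.51 Å (0.18).

Where does the transition state lie? The transition state lies at 32% of the stretch of the path in which the bonds change.

How high is the summit? The climb to the transition state is a barrier of 7.6 kcal/mol in electronic energy above the complex of the two partners at B3LYP-D3(BJ)/def2-SVP in the gas phase. Beside it stands a barrier of 9.3 kcal/mol in electronic energy above the complex of the two partners at ωB97M-V/def2-TZVP//B3LYP-D3(BJ)/def2-SVP in the gas phase.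

Is this transition state early or late? Early or late is judged here by the bond orders: on average the two forming bonds have come 23% of their way at the transition state (early under 40%, late over 60%), which makes it early; the place on the way, in per cent of the stretch, is a second measure.

I commit to that and go on. The path has a single stage.

I go over the summit and read C2-C3 and C5-C4 once more. Once 97% of the stretch of the path in which the bonds change lies behind, the electronic energy at B3LYP-D3(BJ)/def2-SVP in the gas phase has come to 47.6 kcal/mol below the complex of the two partners; C2-C3 measures 1.60 Å (bond order 0.93), C5-C4 measures 1.56 Å (0.97). At 97% of that stretch the path is not yet at its end: the energy there lies 12.5 kcal/mol above the minimum at the product end of the path. The step has a -60.1 kcal/mol reaction energy in electronic energy between the minima at the two ends of the path at B3LYP-D3(BJ)/def2-SVP in the gas phase.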